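Two carbonyl groups stand next to the reacting atoms in this step. In the diazo compound `COC(=O)[CH:3]=[N+:2]=[N-:9]`, C3 carries a methyl ester group and one hydrogen; it is bonded to N2, and N2 to the terminal nitrogen N9. In the alkyne `CC(=O)[C:8]#[CH:6]`, C8 carries an acetyl group, and C6, at the other end of the triple bond, carries one hydrogen. The product as drawn is `COC(=O)[C@H:3]1[N:2]=[N:9][CH:6]=[C:8]1C(C)=O`. The step drawn here, read from left to right, is a 1,3-dipolar cycloaddition of a diazo compound to an alkyne.

The new bond C3-C8 joins the diazo carbon to the alkyne carbon with the acetyl group, and the new bond N9-C6 joins the terminal nitrogen to the alkyne carbon with the hydrogen. C3-N2 drops to a single bond, and C8-C6 drops to a double bond. The formal positive charge on N2 and the formal negative charge on N9 are absent from the drawn product, a neutral ring of five atoms. The ester and acetyl groups sit on neighbouring ring carbons, C3 and C8, and C3 is drawn as a stereocentre.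

Every barrier here is an electronic energy at B3LYP-D3(BJ)/def2-SVP; every barrier is taken from the separated molecules; the geometries are those optimised in the gas phase, and a solvent model enters by single-point energies on them. In a conductor-like polarizable continuum model of acetonitrile this step's barrier is 13.7 kcal/mol; in the SMD (solvation model based on density) continuum model of acetonitrile it is 13.2 kcal/mol; that makes a shift of -0.5 kcal/mol. In the class as counted, 520 steps, the same change of model shifts the barrier by -0.8 kcal/mol in the median, and by -1.3 kcal/mol to -0.2 kcal/mol in eight of ten; this step belongs to those counted and lies within that span. If a further step of this class is in question, the barrier in the SMD model of acetonitrile is estimated as the one in the conductor-like model of acetonitrile less 0.8 kcal/mol; the margin on that is 0.6 kcal/mol, the span's greatest distance from the median; the margin tells how well the one model's barrier can stand in for the other's, nothing on either model's accuracy; at 0.6 kcal/mol the margin is over half of the median's 0.8 kcal/mol: the rule says which way the barrier shifts rather than how far. Carried out on this step, the rule gives 13.7 kcal/mol less 0.8 kcal/mol, that is 12.9 kcal/mol; the calculation in the SMD model of acetonitrile gives 13.2 kcal/mol, so that 0.3 kcal/mol lies between the two, inside the margin; without the 0.8 kcal/mol of the rule the gap is 0.5 kcal/mol.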